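`CC/[CH:6]=[CH:8]\[CH:3]=[CH2:4].N#C[C:2]#[CH:1]`

When people quote the barrier of this step, which number do they mean?

Begin with the ring of six atoms in which the bonds change, C4, C3, C8, C6, C1 and C2, in `CC/[CH:6]=[CH:8]\[CH:3]=[CH2:4].N#C[C:2]#[CH:1]>>CC[C@H:6]1[CH:8]=[CH:3][CH2:4][C:2](C#N)=[CH:1]1`. The step drawn here, read from left to right, is a Diels-Alder reaction with an alkyne as the dienophile. In the drawing, C4 and C6 are the two ends of the diene chain, and C2 and C1 are the two carbons of the alkyne. The cyano group stands on C2 and the ethyl group on C6. Two bonds form, C4-C2 and C6-C1. C3-C8 rises to a double bond, C4-C3 and C8-C6 drop to single bonds, and the triple bond C2-C1 ends up as a double bond.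

A saddle point lies between the two separated molecules and that product. How high is it? Does its height stay put when the kind of energy changes? And what happens when the same structures go to other levels?

Any height needs a stated convention: here the level is ωB97M-V/def2-TZVP//B3LYP-D3(BJ)/def2-SVP in the gas phase, energies are told in electronic energy and a barrier is measured from the separated molecules, save where something else is named. On that footing the calculation finds a barrier of 24.1 kcal/mol at ωB97M-V/def2-TZVP//B3LYP-D3(BJ)/def2-SVP in the gas phase, in electronic energy, above the separated molecules.

Now walk through the kinds of energy, starting from that bare electronic value. Next comes a barrier of 25.2 kcal/mol at ωB97M-V/def2-TZVP//B3LYP-D3(BJ)/def2-SVP in the gas phase, in electronic energy with zero-point energy, above the separated molecules. The enthalpy column holds a barrier of 24.4 kcal/mol at ωB97M-V/def2-TZVP//B3LYP-D3(BJ)/def2-SVP in the gas phase, in enthalpy, above the separated molecules.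

The free energy of activation is the free-energy difference between the saddle point and the separated molecules at a given temperature and standard state, the quantity that enters the rate constant. The harmonic treatment gives a barrier of 36.4 kcal/mol at ωB97M-V/def2-TZVP//B3LYP-D3(BJ)/def2-SVP in the gas phase, in free energy (harmonic, 1 atm), above the separated molecules. With the low modes handled after Grimme, the step shows a barrier of 36.8 kcal/mol at ωB97M-V/def2-TZVP//B3LYP-D3(BJ)/def2-SVP in the gas phase, in free energy (low modes after Grimme, 1 atm), above the separated molecules. Change the standard state, and the harmonic treatment comes to a barrier of 34.6 kcal/mol at ωB97M-V/def2-TZVP//B3LYP-D3(BJ)/def2-SVP in the gas phase, in free energy (harmonic, 1 M), above the separated molecules. The Grimme treatment, with that same standard state, comes to a barrier of 34.9 kcal/mol at ωB97M-V/def2-TZVP//B3LYP-D3(BJ)/def2-SVP in the gas phase, in free energy (low modes after Grimme, 1 M), above the separated molecules.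

Now return to electronic energy and vary the level alone: keeping the structures of the saddle point and of the minima on both sides as B3LYP-D3(BJ)/def2-SVP gave them, the barrier in electronic energy above the separated molecules in the gas phase is 17.5 kcal/mol at B3LYP-D3(BJ)/def2-SVP, 22.3 kcal/mol at M06-2X/6-311+G(d,p), 24.3 kcal/mol at ωB97X-D/def2-TZVP and 24.1 kcal/mol at ωB97M-V/def2-TZVP. Step by step, set against B3LYP-D3(BJ)/def2-SVP, M06-2X/6-311+G(d,p)//B3LYP-D3(BJ)/def2-SVP raises the barrier, counted from the separated molecules, by 4.8 kcal/mol; both barriers are in electronic energy in the gas phase. Likewise, set against B3LYP-D3(BJ)/def2-SVP, ωB97X-D/def2-TZVP//B3LYP-D3(BJ)/def2-SVP raises the barrier, counted from the separated molecules, by 6.8 kcal/mol; both barriers are in electronic energy in the gas phase.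

That leaves the far end of the path. The step has a -66.2 kcal/mol reaction energy at B3LYP-D3(BJ)/def2-SVP in the gas phase, in electronic energy, between the minima at the two ends of the path. It also has a -67.8 kcal/mol reaction energy at ωB97M-V/def2-TZVP//B3LYP-D3(BJ)/def2-SVP in the gas phase, in electronic energy, between the minima at the two ends of the path.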